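Student: In `CC(=O)[CH:3]=[N+:1]=[N-:6].COC[C:4](C)=[S:5]>>COC[C@@:4]1(C)[N:6]=[N:1][C@H:3](C(C)=O)[S:5]1`, which bonds have to change, and what barrier does the calculation give for that?

Tutor: Two bonds have to be made, C3-S5 and N6-C4, and none has to be broken. C3-N1 drops to a single bond, and S5-C4 drops to a single bond. As drawn, from left to right, this step is a 1,3-dipolar cycloaddition of a diazo compound to a thiocarbonyl group. Start with the diazo compound on the left. Its chain runs from C3 through N1 to N6, with a formal positive charge on N1 and a formal negative charge on N6. C3 carries one hydrogen and an acetyl group, whose carbonyl carbon is bonded directly to C3. The partner on the right is a thiocarbonyl compound: C4 is double-bonded to S5 and carries a methyl group and a methoxymethyl group. In the product, a new five-membered ring runs through C3, N1, N6, C4 and S5, and the formal charges are gone. C3 now bears its hydrogen, its acetyl group, N1 and S5, while C4 bears its methyl group, its methoxymethyl group, N6 and S5. Each of these two carbons is a stereocentre as drawn. Both barriers are electronic energies in the gas phase, counted from the separated molecules, on geometries from B3LYP-D3(BJ)/def2-SVP. At B3LYP/def2-SVP this step's barrier is 13.6 kcal/mol, at B3LYP-D3(BJ)/def2-SVP 4.7 kcal/mol: a move by -8.9 kcal/mol. The 41 steps of its class computed alike show -8.4 kcal/mol in the median for that change, eight of ten between -9.2 kcal/mol and -6.5 kcal/mol: this step lies inside that span. Take the barrier at B3LYP/def2-SVP of a next step computed alike and add the median of its class; the barrier at B3LYP-D3(BJ)/def2-SVP should lie within 1.9 kcal/mol of that: in the class itself that held for eight of ten or more of the steps. For this step the sum of 13.6 kcal/mol and the median is 5.2 kcal/mol; the barrier at B3LYP-D3(BJ)/def2-SVP is 4.7 kcal/mol, 0.5 kcal/mol away, within the allowance; without the median the distance is 8.9 kcal/mol. This step is one of the 41 steps counted.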